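I start with what is drawn. The first partner is `CC[N+:5](=[CH2:4])[O-:2]`. N5 carries an ethyl group, a formal positive charge, and the negatively charged O2. C4 is a bare methylene end. The second partner is `CO[C:6]#[CH:9]`. C6 bears a methoxy group. C9 bears only a hydrogen. The product is `CC[N:5]1[CH2:4][CH:9]=[C:6](OC)[O:2]1`, a ring of five atoms as drawn.

Now the bonds. C4-C9 forms. O2-C6 forms. C4-N5 drops to a single bond. The triple bond C9-C6 ends as the double bond of the ring. Two partners, one step, two new bonds. I commit to that and move on.

How high is the climb? The forecaster reasoned that little would stand in the way at an open methylene end and a terminal alkyne. It thought that the methoxy group would let the alkyne act as the nucleophile toward C4. The forecaster judged that a simple alkyl-bearing dipole should be only a middling partner for that. It expected a barrier in the middle of the usual range for such additions, somewhat lowered by the open approach. For the reaction energy, the forecaster argued that trading a triple bond and the dipole for two new single bonds and a ring double bond should release much energy. It thought that the enol ether unit of the product would add some stabilisation.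

Now I need numbers, and a convention comes with them: energies are given in electronic energy at ωB97M-V/def2-TZVP//B3LYP-D3(BJ)/def2-SVP in the gas phase, unless something else is named, and a barrier is counted from the separated molecules. For the saddle point the calculation gives a barrier in electronic energy above the separated molecules at ωB97M-V/def2-TZVP//B3LYP-D3(BJ)/def2-SVP in the gas phase that comes to 11.4 kcal/mol. On the height of the climb, the blind forecast of 12.0 kcal/mol for the barrier in electronic energy above the separated molecules at ωB97M-V/def2-TZVP//B3LYP-D3(BJ)/def2-SVP in the gas phase lies 0.6 kcal/mol over the calculated value and counts as a hit. The other side of the step comes next, where I find a -61.3 kcal/mol reaction energy in electronic energy between the separate, relaxed molecules of the two sides at ωB97M-V/def2-TZVP//B3LYP-D3(BJ)/def2-SVP in the gas phase. The blind forecast of -45.0 kcal/mol for the reaction energy in electronic energy between the separate, relaxed molecules of the two sides at ωB97M-V/def2-TZVP//B3LYP-D3(BJ)/def2-SVP in the gas phase lies 16.3 kcal/mol over the calculated value.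

From where else can I count? The same saddle point also shows a barrier in electronic energy above the complex of the two partners at ωB97M-V/def2-TZVP//B3LYP-D3(BJ)/def2-SVP in the gas phase that comes to 17.4 kcal/mol.

Next I vary the level. The result: keeping the structures of the saddle point and of the minima on both sides as B3LYP-D3(BJ)/def2-SVP gave them, the barrier in electronic energy above the separated molecules in the gas phase is 5.9 kcal/mol at B3LYP-D3(BJ)/def2-SVP, 7.6 kcal/mol at M06-2X/6-31G(d), 12.1 kcal/mol at M06-2X/def2-TZVP, 5.0 kcal/mol at PBE0-D3(BJ)/def2-SVP and 11.4 kcal/mol at ωB97M-V/def2-TZVP. I take the shifts one at a time against the geometry's own level. To begin, in electronic energy in the gas phase, the change from B3LYP-D3(BJ)/def2-SVP to PBE0-D3(BJ)/def2-SVP//B3LYP-D3(BJ)/def2-SVP moves the barrier, counted from the separated molecules, by 0.9 kcal/mol, which counts as about the same. Then, in electronic energy in the gas phase, the change from B3LYP-D3(BJ)/def2-SVP to M06-2X/6-31G(d)//B3LYP-D3(BJ)/def2-SVP raises the barrier, counted from the separated molecules, by 1.6 kcal/mol. Finally, in electronic energy in the gas phase, the change from B3LYP-D3(BJ)/def2-SVP to M06-2X/def2-TZVP//B3LYP-D3(BJ)/def2-SVP raises the barrier, counted from the separated molecules, by 6.2 kcal/mol.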